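How high is the barrier of this step, and what should I allow for on the next step of its kind?

Take the groups on the reacting atoms straight from the drawing: `F[B-:6](F)([CH2:1][CH:7]=[CH2:9])[N+:5](Cc1cccc(Cl)c1)=[CH2:2]>>F[B:6](F)[N:5](Cc1cccc(Cl)c1)[CH2:2][CH2:9][CH:7]=[CH2:1]`. As drawn, from left to right, this step is a transfer of the allyl group from boron to the imine carbon within the adduct of an allylborane with an imine, over a ring of six, giving an aminoborane.

Boron, B6, carries two fluorines, the methylene carbon C1 of the allyl group and the nitrogen N5, and as drawn it has a formal negative charge. N5 has the formal positive charge. It bears a benzyl group whose benzene ring has a chlorine in the meta position, and it is doubly bonded to C2, a methylene carbon with two hydrogens. Along the allyl chain, C1 is singly bonded to C7, a carbon with one hydrogen, and C7 is doubly bonded to the terminal methylene carbon C9.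

C9 and C2 are the two ends that meet: the new bond C9-C2 forms. C1-B6 breaks. In the chain, C7-C1 rises to a double bond and C9-C7 drops to a single bond, and N5-C2 drops to a single bond as well. In the calculated saddle point, the six atoms B6, C1, C7, C9, C2 and N5 stand in a ring with the shape of a boat. New in the product is a chain of four carbons on N5, running C2, C9, C7, C1 and ending in a terminal double bond; B6 now bears two fluorines and N5, and both atoms are formally neutral.

Counted from the reactant at its lowest located minimum: electronic energies, gas phase, geometries from B3LYP-D3(BJ)/def2-SVP throughout. At B3LYP-D3(BJ)/def2-SVP this step's barrier is 11.1 kcal/mol, at B3LYP-D3(BJ)/def2-TZVP 13.0 kcal/mol: a move by +1.9 kcal/mol. Eight of ten of the 192 steps of its class computed alike show a move between +1.0 kcal/mol and +1.9 kcal/mol, with a median of +1.4 kcal/mol: this step lies at the upper edge of that span. What to allow for on a next step of this class computed alike: 0.5 kcal/mol around the barrier at B3LYP-D3(BJ)/def2-SVP with the class's median added, as in eight of ten or more of these steps. With nothing added this step's barriers at B3LYP-D3(BJ)/def2-SVP and at B3LYP-D3(BJ)/def2-TZVP lie 1.9 kcal/mol apart; counting the median in, the sum is 12.5 kcal/mol, the distance 0.5 kcal/mol: within the allowance. This step is itself among the 192 steps counted.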